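Student: How high is the barrier when the iminomethyl carbon shifts from carbon to nitrogen in this molecule, and what does the saddle point look like?

Tutor: Let us begin with what a forecaster could see and what it could not see. It had the two drawn structures, the reactant `[H]/N=[CH:2]/[C:8](=C)/[C:3](O)=[N:6]/[H]` and the product `[H]/N=[CH:2]/[NH:6][C:3](O)=[C:8]=C`, and the list of bonds that change. It had no number from any calculation.

Read the drawings yourself. In the reactant C2 is bonded to C8, and C8 is bonded to C3, which carries a hydroxyl group and the nitrogen N6. In the product C2 is bonded to N6. So C2-N6 forms and C8-C2 breaks. C8, C3, N6 and C2 are the four reacting atoms, and at the transition state they make up a ring of four atoms.

Now the reasoning from the structures alone. The forecaster pictured C2 bridging C8 and N6 with both partial bonds present at once. It reasoned that the imine nitrogen on C2 and the hydroxyl group on C3 would give the migration some help. Against that, the forecaster thought the product should lie above the reactant, since it expected the product skeleton to give up the conjugation of the reactant. It judged a carbon shift in a neutral molecule without a catalyst to be costly, and it expected the bridged arrangement to be distorted. The forecaster therefore expected a high barrier. For the geometry, it expected bond making and bond breaking to be roughly balanced, with both partial bonds stretched, and its guess for the transition state was central.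

Bond orders (Wiberg, IAO basis) and IAO charges are ours, at B3LYP-D3(BJ)/def2-SVP on the geometries of the RGD1 data set. The saddle point and the energies are that set's own: electronic energies at B3LYP-D3/TZVP in the gas phase, each side as the set optimised it. The set assigned the saddle point to this reaction with a trained classifier, and it reports no path followed from it at a DFT level.

What does the saddle point show for the two partial bonds? The calculation gives C2-N6 at 1.56 Å and C8-C2 at 1.75 Å at the transition state. In bond orders it gives a bond order of 0.78 for C2-N6 and a bond order of 0.67 for C8-C2. On how far each has changed: C2-N6 has made 67% of its change in bond order, and C8-C2 has made 36% of its change in bond order. So bond making runs ahead of bond breaking, whereas the forecaster had expected the two to be roughly balanced. For the pair, the two forming and breaking bonds have made 52% of their change in bond order on average.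

Next, the energies. The calculation gives a barrier above the reactant that comes to 67.2 kcal/mol. For the two sides it gives a 23.9 kcal/mol reaction energy. For the way back it gives a 43.4 kcal/mol reverse barrier above the product.

Now the verdicts, item by item. On the forming bond: the blind forecast of 1.85 Å for C2-N6 at the transition state was 0.29 Å too long. On the breaking bond: the forecast of 1.98 Å for C8-C2 was 0.23 Å too long. On the position of the saddle point: the blind forecast that the transition state would be central holds: the transition state is central. On the energy you asked about: the blind forecast of 55.0 kcal/mol for the barrier was 12.2 kcal/mol too low.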